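On seeing `N#CC/[CH:1]=[S+:9]/[O-:2].CC(C)(C)[C:6]#[CH:7]>>CC(C)(C)[C:6]1=[CH:7][O:2][S:9][C@@H:1]1CC#N`, the forecaster thought of the tert-butyl group next to the carbon that had to bond to C1.

As drawn, from left to right, this step is a 1,3-dipolar cycloaddition of a sulfine (a thiocarbonyl oxide) to an alkyne.

Partner A is `N#CC/[CH:1]=[S+:9]/[O-:2]`, which bears C1, O2 and S9, and partner B is `[CH:7]#[C:6]C(C)(C)C`, which bears C6 and C7.

What can be read off the drawing alone? In partner A, C1 carries the cyanomethyl group and one hydrogen and is double-bonded to S9, and S9 carries O2. S9 has a positive formal charge and O2 a negative one. In partner B, C6 carries the tert-butyl group and is triple-bonded to C7, the terminal carbon with the hydrogen. On the product side, C1-C6 and O2-C7 are new bonds, so two bonds form. C1-S9 drops to a single bond and C6-C7 ends as a double bond. A ring of five atoms has closed, running through C1, C6, C7, O2 and S9, with S9 joined back to C1. The tert-butyl group and the cyanomethyl group stand on neighbouring ring atoms, C6 and C1.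

How high should the barrier be? The forecaster reasoned that bending the linear alkyne toward a ring would cost real energy. It expected the tert-butyl group on C6 to add to that cost. From those two costs the forecaster inferred a figure for the barrier.

How long should the forming bonds be at the transition state? The forecaster reasoned that the group on C6 would hold back C1-C6. It expected that bond to be the longer of the two, and it expected O2-C7 to be the shorter. The forecaster assumed a separate figure for each bond.

Where on the path should the transition state lie? The forecaster pictured both new bonds still beyond their final lengths and the triple bond only partly disrupted. It concluded that the transition state would be central.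

Now the energy of the step. Energies are given in electronic energy at M06-2X/def2-TZVP//B3LYP-D3(BJ)/def2-SVP in the gas phase, unless something else is named, and a barrier is counted from the separated molecules. Across the whole step, the calculation has a reaction energy of -52.4 kcal/mol in electronic energy between the separate, relaxed molecules of the two sides at M06-2X/def2-TZVP//B3LYP-D3(BJ)/def2-SVP in the gas phase. For the climb, keeping the structures of the saddle point and of the minima on both sides as B3LYP-D3(BJ)/def2-SVP gave them, the barrier in electronic energy above the separated molecules in the gas phase is 13.7 kcal/mol at B3LYP-D3(BJ)/def2-SVP, 22.3 kcal/mol at B3LYP/6-31G(d), 20.7 kcal/mol at PBE0-D3(BJ)/def2-TZVP, 26.4 kcal/mol at ωB97X-D/def2-TZVP and 25.1 kcal/mol at M06-2X/def2-TZVP. The blind forecast of 21.0 kcal/mol for the barrier in electronic energy above the separated molecules at M06-2X/def2-TZVP//B3LYP-D3(BJ)/def2-SVP in the gas phase lies 4.1 kcal/mol under the calculated value.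

What sort of point is the top of that climb? The saddle point has a single imaginary frequency of 442i cm-1, and the path has a single stage.

How long are the forming bonds there? The optimised structure has C1-C6 measuring 2.36 Å at the transition state. The forecast of 2.35 Å for C1-C6 is 0.01 Å shorter than the calculated value and counts as a hit. The second new bond comes in with O2-C7 measuring 2.05 Å. The forecast of 2.05 Å for O2-C7 is exactly the calculated value and counts as a hit. At the far end of the path stand C1-C6 measuring 1.52 Å at the product end of the path and O2-C7 measuring 1.35 Å.

The charges are IAO charges and the bond orders are of Wiberg's kind, in the IAO basis, at B3LYP-D3(BJ)/def2-SVP. Which way does charge go between the partners on the climb? The frontier orbitals put the HOMO of partner B at -7.3 eV at B3LYP-D3(BJ)/def2-SVP opposite the LUMO of partner A at -2.7 eV at B3LYP-D3(BJ)/def2-SVP, and on the reverse pairing the HOMO of partner A at -7.5 eV at B3LYP-D3(BJ)/def2-SVP stands opposite the LUMO of partner B at 1.3 eV at B3LYP-D3(BJ)/def2-SVP. The gap from the HOMO of partner A to the LUMO of partner B at B3LYP-D3(BJ)/def2-SVP, 8.9 eV, is larger than the gap from the HOMO of partner B to the LUMO of partner A at B3LYP-D3(BJ)/def2-SVP, 4.5 eV. At the saddle point, partner B has given up 0.06 e of charge at the transition state, and partner A has taken up 0.06 e of charge at the transition state.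

How far have the bonds come at that point? The two new bonds carry a bond order of 0.32 for C1-C6 at the transition state and a bond order of 0.34 for O2-C7. Among the bonds already present, the structure has a bond order of 1.35 for C1-S9, a bond order of 2.47 for C6-C7 and a bond order of 1.16 for S9-O2. The two forming bonds have made 31% of their change in bond order on average, with a synchronicity of 0.99 at the transition state. C1-C6 and O2-C7 are about equally far along at the transition state. The blind forecast that the transition state would be central does not hold: this is an early transition state.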